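`C=C[N:3]=[N+:1]=[N-:4].FC(F)(F)C[C:2]#[CH:8]>>C=C[n:3]1[n:1][n:4][cH:8][c:2]1CC(F)(F)F`

`C=C[N:3]=[N+:1]=[N-:4].c1ccc(C[C:2]#[CH:8])nc1>>C=C[n:3]1[n:1][n:4][cH:8][c:2]1Cc1ccccn1`

One class holds both reactions shown: taken from left to right as drawn, either one is a 1,3-dipolar cycloaddition of an azide to an alkyne.

Same in the trifluoromethyl member and the 2-pyridyl member: the left-hand side holds the same vinyl azide, with its nitrogens in the sequence N3, N1, N4 and the vinyl group on N3. Its partner on the left is a terminal alkyne, with C8 as the carbon bearing the hydrogen and C2 as the inner carbon, which bears a methylene. The right-hand side of each member is one molecule, a triazole. That ring is five-membered, with three nitrogens and two carbons. New on the right, for both members: N3-C2 and N4-C8, so two bonds form, and they close the ring N3, N1, N4, C8, C2. No pair of atoms bonded on the left comes apart. C2-C8, drawn as a triple bond on the left, and N1-N4, drawn as a double bond on the left, are both ring bonds on the right. Now the one change between members. In the trifluoromethyl member the methylene on C2 carries a trifluoromethyl group; in the 2-pyridyl member it carries a 2-pyridyl group, joined through the ring carbon beside the ring nitrogen. On both sides of either reaction that methylene stands between the changed group and C2, so the group is one atom removed from C2, an atom whose bonds change.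

Lower means more negative or less positive, and a lower member is named only where the two differ by more than 1.0 kcal/mol; one definition serves both members: right-hand side less left-hand side, taken between the separate, relaxed molecules of the two sides; what is compared throughout is the electronic reaction energy at B3LYP-D3(BJ)/def2-SVP; the four numbers rest on the structures optimised in the gas phase.

For the reaction energy in the gas phase the calculation returns -72.3 kcal/mol for the trifluoromethyl member and -73.5 kcal/mol for the 2-pyridyl member, so that the 2-pyridyl member lies 1.2 kcal/mol lower.

In a conductor-like polarizable continuum model of toluene the trifluoromethyl member shows a reaction energy of -73.2 kcal/mol, the 2-pyridyl member one of -74.4 kcal/mol: a difference of 1.2 kcal/mol, and the 2-pyridyl member lies lower.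

Subtracting the trifluoromethyl member's reaction energy from the 2-pyridyl member's gives the energy of a formal exchange: the 2-pyridyl member's reaction forwards, the trifluoromethyl member's backwards.

The step from the gas phase to the conductor-like model of toluene changes the reaction energy of the trifluoromethyl member by -0.9 kcal/mol and that of the 2-pyridyl member by -0.9 kcal/mol; the difference is -1.2 kcal/mol both times: unchanged to the tenth.

For 420 pairs from 327 reactions of the class, one reaction energy shifts by 0.6 kcal/mol and a pair's difference by 0.2 kcal/mol (median sizes); in eight pairs out of ten the difference changes by 0.6 kcal/mol at most; a lower member is named in the gas phase in 264 pairs; in the conductor-like model of toluene that member stays lower in 237, gives way in none, and the call is too close in 27; this pair is part of that count.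

For a pair of the class that was not counted, carry the difference in the gas phase over unchanged; eight times out of ten the difference in the conductor-like model of toluene lies within 0.6 kcal/mol of that; the ranking is kept in 237 of 264 ranked pairs; for a single reaction energy the median shift is 0.6 kcal/mol, two times the difference's 0.2 kcal/mol or more; what is measured is the change of medium, not the error of the continuum model.

In this pair the difference is the same to the tenth at both settings, within the rule's 0.6 kcal/mol; in the gas phase as in the conductor-like model of toluene, the lower reaction energy belongs to the 2-pyridyl member.

How often such an estimate holds was counted on some computed cases of the class; for further cases it may hold less often.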